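What can a single barrier be trusted to say? Begin with what the drawing settles. `C[c:7]1[n:2][n:5][cH:8][n:1][n:3]1.CO[C:9]#[C:11]C>>CO[C:9]1=[C:11](C)[C@:7]2(C)[N:2]=[N:5][C@H:8]1[N:1]=[N:3]2` In the ring, C7 carries a methyl group and C8 carries a hydrogen. In the alkyne, C9 carries the methoxy group and C11 carries a methyl group. C7-C11 forms between the two methyl-bearing carbons, and C8-C9 forms between the hydrogen-bearing ring carbon and the methoxy-bearing carbon. As drawn, from left to right, this step is a Diels-Alder reaction of an azine with an alkyne. In the drawn product, N3-N1 rises to a double bond, and N2-N5 rises to a double bond as well, while C9-C11 drops from a triple to a double bond. C7 and C8 end up linked by a two-carbon bridge.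

The saddle point and the minima on both sides were optimised at B3LYP-D3(BJ)/def2-SVP in the gas phase. Every other level here is a single point on those structures. Three things have to be known. How high is the barrier? What is the reaction energy? What becomes of each number at another level?

What follows is electronic energy at B3LYP-D3(BJ)/def2-SVP in the gas phase, with each barrier counted from the separated molecules, wherever nothing else is named. The calculation gives a 15.0 kcal/mol barrier at B3LYP-D3(BJ)/def2-SVP in the gas phase, in electronic energy, above the separated molecules. For the step as a whole it finds a -43.2 kcal/mol reaction energy at B3LYP-D3(BJ)/def2-SVP in the gas phase, in electronic energy, between the separate, relaxed molecules of the two sides.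

A sceptic now keeps the basis set and changes one functional for another. What does PBE0-D3(BJ)/def2-SVP make of this saddle point? On those same geometries the step has a 12.9 kcal/mol barrier at PBE0-D3(BJ)/def2-SVP//B3LYP-D3(BJ)/def2-SVP in the gas phase, in electronic energy, above the separated molecules, with a -51.5 kcal/mol reaction energy at PBE0-D3(BJ)/def2-SVP//B3LYP-D3(BJ)/def2-SVP in the gas phase, in electronic energy, between the separate, relaxed molecules of the two sides. Measured against the geometry's own level, going from B3LYP-D3(BJ)/def2-SVP to PBE0-D3(BJ)/def2-SVP//B3LYP-D3(BJ)/def2-SVP, in electronic energy in the gas phase, lowers the barrier, counted from the separated molecules, by 2.1 kcal/mol.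

And ωB97X-D/def2-SVP? Here the step has a 19.3 kcal/mol barrier at ωB97X-D/def2-SVP//B3LYP-D3(BJ)/def2-SVP in the gas phase, in electronic energy, above the separated molecules, with a -45.7 kcal/mol reaction energy at ωB97X-D/def2-SVP//B3LYP-D3(BJ)/def2-SVP in the gas phase, in electronic energy, between the separate, relaxed molecules of the two sides. The shift is plain: going from B3LYP-D3(BJ)/def2-SVP to ωB97X-D/def2-SVP//B3LYP-D3(BJ)/def2-SVP, in electronic energy in the gas phase, raises the barrier, counted from the separated molecules, by 4.3 kcal/mol.

Now the basis set changes as well. What comes of M06-2X/6-311+G(d,p)? The calculation there yields a 17.4 kcal/mol barrier at M06-2X/6-311+G(d,p)//B3LYP-D3(BJ)/def2-SVP in the gas phase, in electronic energy, above the separated molecules, with a -43.2 kcal/mol reaction energy at M06-2X/6-311+G(d,p)//B3LYP-D3(BJ)/def2-SVP in the gas phase, in electronic energy, between the separate, relaxed molecules of the two sides. Again the shift has to be stated: going from B3LYP-D3(BJ)/def2-SVP to M06-2X/6-311+G(d,p)//B3LYP-D3(BJ)/def2-SVP, in electronic energy in the gas phase, raises the barrier, counted from the separated molecules, by 2.4 kcal/mol.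

One level remains, B3LYP/6-31G(d), with a basis set of its own. It assigns this step a 23.7 kcal/mol barrier at B3LYP/6-31G(d)//B3LYP-D3(BJ)/def2-SVP in the gas phase, in electronic energy, above the separated molecules, with a -36.4 kcal/mol reaction energy at B3LYP/6-31G(d)//B3LYP-D3(BJ)/def2-SVP in the gas phase, in electronic energy, between the separate, relaxed molecules of the two sides. Finally, going from B3LYP-D3(BJ)/def2-SVP to B3LYP/6-31G(d)//B3LYP-D3(BJ)/def2-SVP, in electronic energy in the gas phase, raises the barrier, counted from the separated molecules, by 8.7 kcal/mol.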